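The forecaster could see the drawn structures, the list of bonds that change, the level of theory and the medium; no number of the calculation was available to it. The reactant is `C=[C:3]([C:6]#N)/[C:8](N)=[C:1](\C)O` and the product is `C=[C:3]1[C:8](N)([C:6]#N)[C:1]1(C)O`. Read off the drawings, C3 carries an exocyclic methylene group and the cyano group, whose carbon is C6. C8 bears the amino group, and C1 bears a methyl and a hydroxyl group. Between reactant and product C3-C6 breaks and C8-C6 forms, so the cyano group stands on C8 in the product. C1-C3 forms, and with it a three-membered ring of C1, C3 and C8 closes. C8-C1, drawn double in the reactant, drops to a single bond. The four reacting atoms form a ring of four at the saddle point.

The forecaster pictured the cyano carbon bridging C3 and C8 at the transition state, bound to both in a roughly triangular arrangement. It reasoned, mistakenly, that the amino group would push electron density toward C8 and so help the cyano carbon onto that atom; in an enamine the amino group enriches the far carbon, here C1. The forecaster argued that the small ring with its exocyclic double bond would be costly and that the conjugation of the reactant would be lost. The reaction was therefore expected to cost energy. From that the forecaster inferred a late transition state, with the new ring expected to be largely assembled. For the bridging cyano carbon it expected two stretched contacts of almost equal length, with the forming C8-C6 contact guessed to be slightly the longer one. The forecaster reasoned that three bonds reorganising in one step should put the barrier above ordinary pericyclic values.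

The geometry of the saddle point comes next. The calculation gives C8-C6 at 1.55 Å and C1-C3 at 2.08 Å and C3-C6 at 1.67 Å at the transition state. On the two forming bonds: C1-C3 at the transition state, 2.08 Å, is longer than C8-C6, 1.55 Å. For what follows, by bond order is meant the Wiberg bond order in the IAO basis, by charge the IAO charge, at B3LYP-D3(BJ)/def2-SVP on the data set's geometries. On how far each bond has changed: C8-C6 stands at 72% of its change in bond order at the transition state, and C3-C6 stands at 45% of its change in bond order. For the ring-closing bond, C1-C3 stands at 31% of its change in bond order. The calculation places a bond order of 1.04 for C8-C1. Over the whole set, on average the three forming and breaking bonds stand at 50% of their change in bond order. The calculation also gives a synchronicity of 0.77 at the transition state.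

The energies need a convention: barriers are counted from the reactant as the data set optimised it on its own; unless something else is named they are given in electronic energy, in the gas phase, at B3LYP-D3/TZVP. The RGD1 data set gives the energies, at B3LYP-D3/TZVP; ours, on the set's geometries, are the bond orders and charges, at B3LYP-D3(BJ)/def2-SVP; the set assigned the saddle point to this reaction with a trained classifier, and it reports no path followed from it at a DFT level. The calculation gives a barrier in electronic energy at B3LYP-D3/TZVP in the gas phase (above the reactant as the data set optimised it on its own) that comes to 98.4 kcal/mol. Between the two sides it gives a reaction energy in electronic energy at B3LYP-D3/TZVP in the gas phase (between the molecules of the two sides, each as the data set optimised it on its own) that comes to 29.4 kcal/mol. For the back reaction it gives a reverse barrier in electronic energy at B3LYP-D3/TZVP in the gas phase (above the product as the data set optimised it on its own) that comes to 69.0 kcal/mol.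

The verdicts come item by item. On the barrier: the blind forecast of 48.0 kcal/mol for the barrier in electronic energy at B3LYP-D3/TZVP in the gas phase (above the reactant as the data set optimised it on its own) was 50.4 kcal/mol too low. On the character of the saddle point: the blind forecast that the transition state would be late does not hold: this is a central transition state. On the forming bond to the cyano carbon: the blind forecast of 2.05 Å for C8-C6 at the transition state was 0.50 Å too long. On the breaking bond: the forecast of 1.95 Å for C3-C6 was 0.28 Å too long.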